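`C[B:6](C)[CH2:8][C:2](C)=[O:7]`

Start with what hangs where. B6 carries two methyl groups and sits on the methylene carbon C8. C8 is joined to the carbonyl carbon C2, and C2 bears a methyl group and the carbonyl oxygen O7. So the reacting chain runs B6, C8, C2, O7, and on the left O7 has no bond to boron.

The step as drawn: `C[B:6](C)[CH2:8][C:2](C)=[O:7]>>C[B:6](C)[O:7][C:2](C)=[CH2:8]`.

As drawn, from left to right, this step is a 1,3-shift of boron from carbon to oxygen in an alpha-boryl ketone.

Reading the two sides: B6-O7 forms and B6-C8 breaks. C2-O7 drops to a single bond and C8-C2 rises to a double bond. On the right O7 sits between B6 and C2, and C8 is a methylene end.

The forecaster reasoned that the empty orbital on boron would draw in a lone pair of O7. It expected B6-O7 to run ahead of B6-C8. The forecaster pictured two stages on the path: coordination of O7 and then cleavage of B6-C8. A boron-oxygen bond was thought to be far stronger than a boron-carbon bond. The forecaster concluded that a strongly exothermic shift should have an early transition state. The forecaster reasoned that the empty orbital and the push from oxygen would keep the barrier in check.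

Conventions before any numbers: barriers are counted from the minimum at the reactant end of the path; unless something else is named they are given in electronic energy, in the gas phase, at B3LYP-D3(BJ)/def2-SVP. Bond orders are Wiberg bond orders in the IAO basis.

Where does the transition state lie? The transition state comes at 42% of the stretch of the path in which the bonds change. The blind forecast that the transition state would be early does not hold: the two forming and breaking bonds have made 50% of their change in bond order at the transition state, on average: by that measure (under 40% early, over 60% late) it is central; where it lies on the way, in per cent of the stretch, is another measure.

How high is that saddle point? The calculation gives a barrier of 7.7 kcal/mol in electronic energy above the minimum at the reactant end of the path at ωB97M-V/def2-TZVP//B3LYP-D3(BJ)/def2-SVP in the gas phase. The path itself has a barrier of 8.9 kcal/mol in electronic energy above the minimum at the reactant end of the path at B3LYP-D3(BJ)/def2-SVP in the gas phase. The blind forecast of 14.0 kcal/mol for the barrier in electronic energy above the minimum at the reactant end of the path at B3LYP-D3(BJ)/def2-SVP in the gas phase was 5.1 kcal/mol too high.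

Now to the two contacts at B6, the one to O7 and the one to C8: 50% into the stretch of the path in which the bonds change, the electronic energy at B3LYP-D3(BJ)/def2-SVP in the gas phase stands at 6.3 kcal/mol above the minimum at the reactant end of the path; B6-O7 is 1.50 Å long (bond order 0.82), B6-C8 is 2.07 Å long (0.33).

Do B6-O7 and B6-C8 change together or one after the other? B6-O7 reaches half of its change at 37% of the stretch of the path in which the bonds change. B6-C8 reaches half of its change at 45% of that stretch. The blind forecast that B6-O7 would change before B6-C8 along the path has the numbers leaning in its favour: they put B6-O7 ahead, though not by enough on every measure for a firm call.

On the shape of the whole path, the forecast that the path would run in two stages does not hold: the path runs in one stage.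

Once more the same two bonds, B6-O7 and B6-C8: 99% into the stretch of the path in which the bonds change, the electronic energy at B3LYP-D3(BJ)/def2-SVP in the gas phase stands at 12.1 kcal/mol below the minimum at the reactant end of the path; B6-O7 is 1.39 Å long (bond order 1.10), B6-C8 is 2.88 Å long (0.02).

At 99% of that stretch the path is not yet at its end: the energy there lies 6.8 kcal/mol above the minimum at the product end of the path. The whole step has a reaction energy in electronic energy between the minima at the two ends of the path at B3LYP-D3(BJ)/def2-SVP in the gas phase that comes to -18.9 kcal/mol.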